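`O=[C:9]=[C:2](c1ncco1)c1ncco1.CO[C:6]#[CH:7]`

How much does a ketene's barrier hang on what sits at C2 when it closes a four-membered ring with an alkyne? Take the oxazol-2-yl member as drawn: `O=[C:9]=[C:2](c1ncco1)c1ncco1.CO[C:6]#[CH:7]>>CO[C:6]1=[CH:7][C:2](c2ncco2)(c2ncco2)[C:9]1=O`. The fluoro member starts from `O=[C:9]=[C:2](F)F` and meets the same partner, `[CH:7]#[C:6]OC`. Reading the drawing, C2-C7 forms and C9-C6 forms, so a four-membered ring closes, and C2-C9 drops to a single bond while C6-C7 drops from a triple to a double bond. The alkyne is identical in both members: C7 carries its hydrogen and C6 its methoxy group. All that differs stands on C2, an atom that gains a bond: two oxazol-2-yl rings, each joined through the ring carbon between its nitrogen and oxygen, in one member, and two fluorines in the other. C9, the carbonyl carbon, sits right next to the change.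

Three things are open. What happens to the barrier when the groups on C2 are swapped? Does the new bond at C2 respond, or the new bond at C9, or both? And does the step end in the same place?

Unless the sentence names something else, read every energy as electronic energy at ωB97M-V/def2-TZVP on geometries from B3LYP-D3(BJ)/def2-SVP in the gas phase and every barrier as measured from the separated molecules. In the calculation, from the fluoro member to the oxazol-2-yl member the barrier in electronic energy above the separated molecules at ωB97M-V/def2-TZVP//B3LYP-D3(BJ)/def2-SVP in the gas phase goes up by 15.0 kcal/mol, from 6.8 kcal/mol to 21.8 kcal/mol.

Now the inside of each transition state, one bond at a time; by bond order is meant the Wiberg bond order in the IAO basis, at B3LYP-D3(BJ)/def2-SVP. The groups stand on C2, and the new bond at that atom is C2-C7. How far has it come in each member? The calculation has it that the share of its change in bond order that C2-C7 has made at the transition state of the oxazol-2-yl member, 14%, is larger than that at the transition state of the fluoro member, 8%. The next bond to ask about is C9-C6, between the carbonyl carbon and the carbon bearing the methoxy group. At this bond, the share of its change in bond order that C9-C6 has made at the transition state of the oxazol-2-yl member, 59%, is larger than that at the transition state of the fluoro member, 32%. Over both new bonds, the mean share of their change in bond order that the two forming bonds have made at the transition state of the fluoro member, 20%, is smaller than that at the transition state of the oxazol-2-yl member, 36%. Which bond is further along inside each member? At the transition state of the oxazol-2-yl member, C2-C7 is less advanced than C9-C6, and at the transition state of the fluoro member, C2-C7 is less advanced than C9-C6. As for the place on the path, the transition state is early in both members. How evenly do the two bonds change? The synchronicity at the transition state of the fluoro member, 0.40, and that at the transition state of the oxazol-2-yl member, 0.38, are about the same.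

Where does each step end? Looking at the products, the reaction energy in electronic energy between the separate, relaxed molecules of the two sides at ωB97M-V/def2-TZVP//B3LYP-D3(BJ)/def2-SVP in the gas phase for the fluoro member, -84.4 kcal/mol, is lower than that for the oxazol-2-yl member, -48.9 kcal/mol. For a second look at the barriers, the barrier in electronic energy above the separated molecules at B3LYP-D3(BJ)/def2-SVP in the gas phase for the fluoro member, 2.8 kcal/mol, is lower than that for the oxazol-2-yl member, 13.1 kcal/mol.

Does the barrier go along with how far C9-C6 has come in this pair?

In this pair the lower barrier in electronic energy above the separated molecules at ωB97M-V/def2-TZVP//B3LYP-D3(BJ)/def2-SVP in the gas phase goes with the smaller share of its change in bond order that C9-C6 has made at the transition state.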